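`O=[C:5]([N:8]=[N+:4]=[N-:7])[C:9]1(c2cccnc2)CC1>>[N:7]#[N:4].O=[C:5]=[N:8][C:9]1(c2cccnc2)CC1`

`COC[C:9]1([C:5](=O)[N:8]=[N+:4]=[N-:7])CC1>>COC[C:9]1([N:8]=[C:5]=O)CC1.[N:4]#[N:7]`

Taken from left to right as drawn, the one reaction is a Curtius rearrangement and so is the other.

One group is all that separates the two: on C9 the 3-pyridyl member carries a 3-pyridyl group, and the methoxymethyl member a methoxymethyl group. On the left-hand side of each reaction stands one molecule, an acyl azide: a cyclopropane ring with C9 as one of its three ring carbons, and on C9 the carbonyl carbon C5, which carries the azide chain N8, N4, N7. On the right-hand side stand two molecules, an isocyanate and dinitrogen. The bond changes are the same in both reactions. The new bond is C9-N8. C9-C5 breaks, and N8-N4 breaks, which parts the azide chain. C5-N8 rises to a double bond. N4-N7, drawn double on the left, is the triple bond of dinitrogen on the right. The changed group sits directly on C9, an atom whose bonds change, on both sides of both reactions. In the 3-pyridyl member it is joined to C9 through a ring carbon, with one further ring carbon between that carbon and the ring nitrogen. In the methoxymethyl member it is joined through a methylene carbon, which carries the ether oxygen.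

A reaction energy is, for both members, the difference between the separate, relaxed molecules of the two sides, left-hand side subtracted from right-hand side; the same structures, those optimised in the gas phase, are used in both media; neither the kind of energy nor the level changes: each number is an electronic reaction energy at B3LYP-D3(BJ)/def2-SVP; two reaction energies within 1.0 kcal/mol of each other are too close to call; otherwise the more negative one is named as the lower.

The 3-pyridyl member's reaction energy in the gas phase amounts to -40.5 kcal/mol, the methoxymethyl member's to -41.7 kcal/mol: the methoxymethyl member is lower in reaction energy by 1.2 kcal/mol.

Taken in a conductor-like polarizable continuum model of acetonitrile, the reaction energy is -39.5 kcal/mol in the 3-pyridyl member's case and -42.6 kcal/mol in the methoxymethyl member's: a difference of 3.1 kcal/mol, and the methoxymethyl member lies lower.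

The difference, the methoxymethyl member's reaction energy less the 3-pyridyl member's, is what a formal exchange would cost or give: the methoxymethyl member's reaction forwards together with the 3-pyridyl member's backwards.

The shifts from the gas phase to the conductor-like model of acetonitrile are +1.0 kcal/mol (the 3-pyridyl member) and -0.9 kcal/mol (the methoxymethyl member); the difference was -1.2 kcal/mol and becomes -3.1 kcal/mol: a change of 1.9 kcal/mol.

For 297 pairs from 203 reactions of the class, one reaction energy shifts by 0.6 kcal/mol and a pair's difference by 0.4 kcal/mol (median sizes); in eight pairs out of ten the difference changes by 0.9 kcal/mol at most; a lower member is named in the gas phase in 148 pairs; in the conductor-like model of acetonitrile that member stays lower in 124, gives way in none, and the call is too close in 24; that count includes this pair.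

Looking ahead to the next pair of this class, the difference in the gas phase is kept as the estimate in the conductor-like model of acetonitrile, with 0.9 kcal/mol either way covering eight cases out of ten; the ranking is kept in 124 of 148 ranked pairs; single reaction energies are shifted more, but less than twice as much: 0.6 kcal/mol against 0.4 kcal/mol in the median; the 0.9 kcal/mol reflects how the differences scatter, not how accurate the continuum model is.

Carried over unchanged, this pair's difference would be off by 1.9 kcal/mol, outside the 0.9 kcal/mol allowed; the ranking is the same both times: the methoxymethyl member lies lower in the gas phase and in the conductor-like model of acetonitrile.

How often such an estimate holds was counted on some computed cases of the class; for further cases it may hold less often.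

The gas-phase reaction energies are better taken from ωB97M-V/def2-TZVP, which on the same geometries gives -49.8 kcal/mol for the 3-pyridyl member and -51.2 kcal/mol for the methoxymethyl member.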